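The reaction for the 3-furyl member is drawn as `CC(C)/[CH:5]=[S+:9]/[O-:8].c1cc([CH:1]=[CH2:2])co1>>CC(C)[C@H:5]1[S:9][O:8][CH2:2][C@@H:1]1c1ccoc1`. The three-atom partner `CC(C)/[CH:5]=[S+:9]/[O-:8]` is common to both members, and the alkene carries a different group on C1: the 3-furyl ring in `c1cc([CH:1]=[CH2:2])co1`, the cyclopropyl ring in `C1CC1[CH:1]=[CH2:2]`. The varied group therefore sits directly on an atom that gains a bond, while C2 is a bare methylene end in both alkenes. Two bonds form, C5-C1 and O8-C2, and the product carries a ring of five atoms: C5, S9, O8, C2 and C1. In the same step, C5-S9 and C1-C2 each drop to a single bond.

From these structures, the forecaster reasoned that the 3-furyl ring, conjugated with the alkene, should narrow the frontier orbital gap of the alkene. That ring should also stabilise partial radical or cationic character on C1. The cyclopropyl ring should offer some stabilisation through its bent bonds, but it should do less to narrow the gap. The forecaster concluded that the 3-furyl member would have the lower barrier, and it guessed a figure for the gap between the two barriers.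

Energies are given in electronic energy at ωB97M-V/def2-TZVP//B3LYP-D3(BJ)/def2-SVP in the gas phase, unless something else is named, and a barrier is counted from the separated molecules. The blind forecast that the 3-furyl member would have the lower barrier holds: the barrier in electronic energy above the separated molecules at ωB97M-V/def2-TZVP//B3LYP-D3(BJ)/def2-SVP in the gas phase for the cyclopropyl member, 23.4 kcal/mol, is higher than that for the 3-furyl member, 20.6 kcal/mol. On the size of the gap, the blind forecast of 2.0 kcal/mol for the gap by which the 3-furyl member would lie below the other, both barriers taken in electronic energy above the separated molecules at ωB97M-V/def2-TZVP//B3LYP-D3(BJ)/def2-SVP in the gas phase, came out 0.8 kcal/mol too small, which counts as a hit. In the calculation, the barrier in electronic energy above the separated molecules at ωB97M-V/def2-TZVP//B3LYP-D3(BJ)/def2-SVP in the gas phase of the 3-furyl member lies 2.8 kcal/mol below that of the cyclopropyl member.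

Both transition states are exo, with the reacting atoms in a ring of five. By bond order is meant the Wiberg bond order in the IAO basis, by charge the IAO charge, at B3LYP-D3(BJ)/def2-SVP. The bond to ask about at the varied position is C5-C1, made at the carbon that carries the group; its partner is O8-C2, made at the methylene end. Set side by side, the two members are about the same in the share of its change in bond order that C5-C1 has made, the share of its change in bond order that O8-C2 has made, the charge on C5, the charge on O8, the charge on C1 and the charge on C2, all at the transition state. For the cyclopropyl member on its own, at the transition state of the cyclopropyl member, C5-C1 and O8-C2 are about equally far along. Along the path, the transition state is early in both members. At the far end of the step, the reaction energy in electronic energy between the separate, relaxed molecules of the two sides at ωB97M-V/def2-TZVP//B3LYP-D3(BJ)/def2-SVP in the gas phase for the 3-furyl member, -33.2 kcal/mol, is higher than that for the cyclopropyl member, -35.2 kcal/mol. For the functional that supplied the geometries, the barrier in electronic energy above the separated molecules at B3LYP-D3(BJ)/def2-SVP in the gas phase for the 3-furyl member, 9.3 kcal/mol, is lower than that for the cyclopropyl member, 12.2 kcal/mol.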